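The step is drawn as `O=C(C(F)(F)F)/[CH:6]=[S+:2]/[O-:8].COC(=O)OC[C:7]#[CH:5]>>COC(=O)OC[C:7]1=[CH:5][O:8][S:2][C@H:6]1C(=O)C(F)(F)F`. On the left, C6 carries one hydrogen and a carbonyl group that bears the trifluoromethyl group, and it is doubly bonded to S2, which carries a formal positive charge and is bonded to O8, with its formal negative charge. In the alkyne, C5 is the terminal carbon and carries one hydrogen, while C7 carries a methylene group, and through the oxygen of that methylene group a carbonate chain runs out to a methoxy group. On the right, C6-C7 and O8-C5 are new bonds, C6-S2 drops to a single bond, C5-C7 drops from a triple to a double bond, and a ring closes through C5, C7, C6, S2 and O8.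

The step drawn here, read from left to right, is a 1,3-dipolar cycloaddition of a sulfine (a thiocarbonyl oxide) to an alkyne. This sulfine has two forms, and this step starts from the one with the larger group on carbon across from the oxygen; its barrier and reaction energy count from that form alone.

The saddle point and the minima on both sides were optimised at B3LYP-D3(BJ)/def2-SVP in gas phase, and at the saddle point the reacting atoms form a ring of five atoms. Every other level in this discussion is a single point on those geometries. Two questions are open. What does each change of level do to the barrier of this step, and how high is that barrier at each level?

For the energies that follow, unless the sentence names something else, read every energy as electronic energy at B3LYP-D3(BJ)/def2-SVP in the gas phase and every barrier as measured from the separated molecules. The shifts come first, in three changes of level. The opening change touches the basis set alone: in electronic energy in the gas phase, the change from B3LYP-D3(BJ)/def2-SVP to B3LYP-D3(BJ)/def2-TZVP//B3LYP-D3(BJ)/def2-SVP raises the barrier, counted from the separated molecules, by 10.2 kcal/mol. The second change replaces both functional and basis set: in electronic energy in the gas phase, the change from B3LYP-D3(BJ)/def2-SVP to M06-2X/6-311+G(d,p)//B3LYP-D3(BJ)/def2-SVP raises the barrier, counted from the separated molecules, by 5.3 kcal/mol. The third change keeps the basis set of the geometry's own level: in electronic energy in the gas phase, the change from B3LYP-D3(BJ)/def2-SVP to ωB97X-D/def2-SVP//B3LYP-D3(BJ)/def2-SVP raises the barrier, counted from the separated molecules, by 6.7 kcal/mol.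

How high, then, does the saddle point stand at each level? Keeping the structures of the saddle point and of the minima on both sides as B3LYP-D3(BJ)/def2-SVP gave them, the barrier in electronic energy above the separated molecules in the gas phase is 7.7 kcal/mol at B3LYP-D3(BJ)/def2-SVP, 17.9 kcal/mol at B3LYP-D3(BJ)/def2-TZVP, 13.0 kcal/mol at M06-2X/6-311+G(d,p) and 14.4 kcal/mol at ωB97X-D/def2-SVP.

Now the reaction energies, for the whole passage from the two reactants to the product. Taken in the same order as the barriers, they start with a reaction energy of -68.8 kcal/mol at B3LYP-D3(BJ)/def2-SVP in the gas phase, in electronic energy, between the separate, relaxed molecules of the two sides. Next comes a reaction energy of -49.2 kcal/mol at B3LYP-D3(BJ)/def2-TZVP//B3LYP-D3(BJ)/def2-SVP in the gas phase, in electronic energy, between the separate, relaxed molecules of the two sides. Then come a reaction energy of -67.8 kcal/mol at M06-2X/6-311+G(d,p)//B3LYP-D3(BJ)/def2-SVP in the gas phase, in electronic energy, between the separate, relaxed molecules of the two sides and a reaction energy of -73.0 kcal/mol at ωB97X-D/def2-SVP//B3LYP-D3(BJ)/def2-SVP in the gas phase, in electronic energy, between the separate, relaxed molecules of the two sides. Outside that comparison, ωB97M-V/def2-TZVP, which benchmarks usually find more accurate, gives this step a barrier of 20.2 kcal/mol and a reaction energy of -57.0 kcal/mol on the same geometries.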